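The bonds to make can be read off the board, `Br[C:8]#[N+:4][O-:9].c1cc([C:5]2=[CH:2]CCC2)co1>>Br[C:8]1=[N:4][O:9][C@@H:2]2CCC[C@:5]12c1ccoc1`: C8-C5 forms and O9-C2 forms, and these two close a new ring of C8, N4, O9, C2 and C5. C5-C2 drops to a single bond, C8-N4 is drawn triple on the left and double on the right, and no bond has to break outright. As drawn, from left to right, this step is a 1,3-dipolar cycloaddition of a nitrile oxide to an alkene. Partner A is `[O-:9][N+:4]#[C:8]Br`, which bears N4, C8 and O9, and partner B is `[CH:2]1=[C:5](c2ccoc2)CCC1`, which bears C2 and C5.

Now let us look at what sits on the reacting atoms. In partner A, C8 carries the bromine, and N4 links it to O9. In partner B, C5 carries the furan ring, and C2 carries one hydrogen; both are members of a five-membered carbon ring. In the product, C5 has four carbon neighbours: C8, C2, a ring methylene and the furan ring.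

For our bookkeeping from here on, bond orders are Wiberg bond orders in the IAO basis and charges are IAO charges, at B3LYP-D3(BJ)/def2-SVP. We have several things to ask. Does the path pass through anything between the two ends, or does it run straight across a single saddle point? Along the path the bonds change in one stage.

What does the saddle point look like, then? The optimised structure has lengths of 2.30 Å for C8-C5 and 2.35 Å for O9-C2 at the transition state. For comparison, the path ends with C8-C5 measuring 1.52 Å at the product end of the path and O9-C2 measuring 1.45 Å. How far have the new bonds come in electronic terms? The bond order of C8-C5 at the transition state, 0.23, and that of O9-C2, 0.21, are about the same. On average the two forming bonds stand at 23% of their change in bond order at the transition state, and the saddle point is early. For the bonds already present, the same structure has a bond order of 2.07 for C8-N4 at the transition state, a bond order of 1.55 for C5-C2 and a bond order of 1.39 for O9-N4. The motion across the saddle point carries a single imaginary frequency of 380i cm-1.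

What happens to the charge on the two carbons of partner B? At C2 the calculation has a charge of -0.16 e on C2 at the reactant end of the path and a charge of -0.09 e on C2 at the transition state. Turning to the furan-bearing carbon, we find a charge of -0.01 e on C5 at the reactant end of the path and a charge of -0.01 e on C5 at the transition state.

How high is this saddle point? The level is ωB97M-V/def2-TZVP//B3LYP-D3(BJ)/def2-SVP in the gas phase, the energies are given in electronic energy and a barrier is counted from the complex of the two partners, unless something else is named. The calculation gives a barrier of 15.4 kcal/mol in electronic energy above the complex of the two partners at ωB97M-V/def2-TZVP//B3LYP-D3(BJ)/def2-SVP in the gas phase.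

Which partner pays for the bending into shape? The electronic distortion energy of partner B at B3LYP-D3(BJ)/def2-SVP in the gas phase, 4.1 kcal/mol, is smaller than that of partner A, 16.8 kcal/mol. Set against that bending stands an electronic interaction energy of -16.5 kcal/mol between the two distorted partners at the transition state at B3LYP-D3(BJ)/def2-SVP in the gas phase.

And where does the step end? The path closes with a -52.5 kcal/mol reaction energy in electronic energy between the minima at the two ends of the path at ωB97M-V/def2-TZVP//B3LYP-D3(BJ)/def2-SVP in the gas phase.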